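What could the forecaster see? The drawn structures, the bonds that change, the level and the medium. What could it not see? Any number of the calculation. The step as drawn is `CC(C)/[CH:8]=[S+:4]/[O-:9].C/[CH:2]=[CH:3]/OC(F)(F)F>>CC(C)[C@H:8]1[S:4][O:9][C@@H:3](OC(F)(F)F)[C@@H:2]1C`.

The step drawn here, read from left to right, is a 1,3-dipolar cycloaddition of a sulfine (a thiocarbonyl oxide) to an alkene.

Partner A is `CC(C)/[CH:8]=[S+:4]/[O-:9]`, which bears S4, C8 and O9, and partner B is `C/[CH:2]=[CH:3]/OC(F)(F)F`, which bears C2 and C3. C8 carries the isopropyl group, C2 a methyl group and C3 the trifluoromethoxy group. C8-C2 and O9-C3 are the two new bonds, and S4, C8, C2, C3 and O9 close a ring of five atoms. C8-S4 drops to a single bond, and C2-C3 drops to a single bond.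

What can be reasoned from that much? The forecaster reasoned that the ether oxygen on C3 would raise electron density at C2, and that the trifluoromethyl group would damp this donation. The forecaster pictured C8 as the electrophilic end of the dipole, so C2 and C8 should interact most strongly. That contact should therefore be the shorter one at the saddle point, and O9-C3 should stay clearly longer. The forecaster judged that a reactive sulfine would help the step along, and that the weak donor would keep the barrier from being very low. The forecaster concluded that the exothermic ring closure would favour a reactant-like geometry, and that the transition state would be early.

Each of these claims needs its own test, and the shape of the path comes before any of them. In the calculation, the path has a single stage.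

How long is the carbon-carbon contact at the saddle point? The optimised structure has C8-C2 at 2.20 Å at the transition state. The forecast of 2.22 Å for C8-C2 is 0.02 Å longer than the calculated value and counts as a hit.

And the contact between the sulfine oxygen and the alkene? The same structure has O9-C3 at 2.21 Å. The forecast of 2.50 Å for O9-C3 is 0.29 Å longer than the calculated value.

A distance needs its end point for scale, so what do the finished bonds measure? The ring holds C8-C2 at 1.54 Å at the product end of the path and O9-C3 at 1.39 Å.

Distance is one measure of progress, and bond order is another. The charges are IAO charges and the bond orders are of Wiberg's kind, in the IAO basis, at B3LYP-D3(BJ)/def2-SVP. The saddle point carries a C8-C2 bond order of 0.39 at the transition state and an O9-C3 bond order of 0.28. What of the bonds that lose order? The computed values are a C8-S4 bond order of 1.31, a C2-C3 bond order of 1.47 and an S4-O9 bond order of 1.13. How far have the new bonds come? C8-C2 has covered 39% of the way to its product bond order, and O9-C3 has covered 27% of the way to its product bond order. On average the two forming bonds stand at 33% of their change in bond order. Where, then, does the saddle point stand along the path? The blind forecast that the transition state would be early holds: the saddle point is early.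

Has charge passed from one partner to the other? Partner B has given up 0.11 e of charge at the transition state, and partner A has taken up 0.11 e of charge at the transition state.

Energies come next, and they mean nothing until their convention is fixed. Unless something else is named, an energy here is an enthalpy at B3LYP-D3(BJ)/def2-TZVP on geometries from B3LYP-D3(BJ)/def2-SVP in the gas phase, and a barrier is counted from the separated molecules. What separates the two ends of the path? The calculation gives a -27.9 kcal/mol reaction energy in enthalpy between the separate, relaxed molecules of the two sides at B3LYP-D3(BJ)/def2-TZVP//B3LYP-D3(BJ)/def2-SVP in the gas phase. What does it cost to bring each partner into its saddle-point geometry? The electronic distortion energy of partner B at B3LYP-D3(BJ)/def2-SVP in the gas phase, 9.8 kcal/mol, is smaller than that of partner A, 15.8 kcal/mol. What do the partners get back from each other there? Their contact brings an electronic interaction energy of -17.9 kcal/mol between the two distorted partners at the transition state at B3LYP-D3(BJ)/def2-SVP in the gas phase.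

Two barriers remain, and they must be kept apart. One entry is a 7.6 kcal/mol barrier in electronic energy above the separated molecules at B3LYP-D3(BJ)/def2-SVP in the gas phase. The quantity that this whole inquiry has been after is an 18.2 kcal/mol barrier in enthalpy above the separated molecules at B3LYP-D3(BJ)/def2-TZVP//B3LYP-D3(BJ)/def2-SVP in the gas phase. The blind forecast of 14.0 kcal/mol for the barrier in enthalpy above the separated molecules at B3LYP-D3(BJ)/def2-TZVP//B3LYP-D3(BJ)/def2-SVP in the gas phase lies 4.2 kcal/mol under the calculated value.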